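`[H]/N=[C:1](/C)[CH:8](C)[C:7](C)=[O:9]`

The bonds to look at are C1-O9 and C8-C1, in this reaction: `[H]/N=[C:1](/C)[CH:8](C)[C:7](C)=[O:9]>>[H]/N=[C:1](/C)[O:9]/[C:7](C)=[CH:8]\C`. A carbon-oxygen bond forms, a carbon-carbon bond breaks, a carbon-carbon single bond becomes a double bond and a carbon-oxygen double bond becomes a single bond: this step and the other members of its class, steps that start from one molecule, taken from two public data sets and computed anew, share this pattern of bonds. In the steps of one class the same bonds change and the same ones share an atom; the members have at most 10 non-hydrogen atoms.

The starting molecule is an open chain of five carbons that holds an imine and a ketone, with a single carbon, C8, between the two. C1 is the imine carbon: it bears a methyl group, has a double bond to a nitrogen carrying one hydrogen, and is joined to C8 by a single bond. C8 bears one hydrogen and a methyl group, and its other neighbour is C7. C7 is the ketone carbon, with a methyl group of its own and a double bond to O9. In the reactant, O9 is bonded to C7 alone. In the step, C1-O9 forms and C8-C1 breaks, while C7-O9 drops to a single bond and C8-C7 rises to a double bond. At the saddle point, the reacting atoms C1, C8, C7 and O9 form a ring of four atoms. The product is an imidate whose oxygen also carries an alkenyl group: O9 now bridges C1 and C7, C1 bears the nitrogen, a methyl group and O9, and the new double bond joins C7 to C8.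

One level throughout, B3LYP-D3(BJ)/def2-SVP, gas phase, geometries and harmonic frequencies included; in this class one molecule passes through the saddle point; each barrier is taken from the minimum at the reactant end of the path. A barrier with zero-point energy is the electronic barrier plus the change in the energy that vibrations retain at absolute zero. This step's barrier goes from 71.8 kcal/mol in electronic energy to 68.7 kcal/mol with zero-point energy: by -3.1 kcal/mol. Among 244 steps of this class the correction runs from -3.3 kcal/mol to -1.3 kcal/mol in four cases of five, with -2.4 kcal/mol as its median; the step told here lies inside that range. A margin of 1.1 kcal/mol around the electronic barrier less 2.4 kcal/mol took in at least four in five of these steps: keep it for a further step. Here: 71.8 kcal/mol less 2.4 kcal/mol leaves 69.4 kcal/mol, against 68.7 kcal/mol computed: 0.7 kcal/mol apart, inside the margin.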